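Student: Which bonds change in this allylic cyanate, and how far does its barrier depend on the kind of calculation?

Tutor: Start with the step as drawn: `CNC(=O)/[CH:8]=[CH:2]/[CH2:4][O:5][C:1]#[N:3]>>CNC(=O)[C@@H:8]([CH:2]=[CH2:4])[N:3]=[C:1]=[O:5]`. On the left, C8 carries one hydrogen and the carbonyl carbon of a methylamide group, and it is double-bonded to C2, which carries one hydrogen. That double bond is drawn trans. C2 is joined to the methylene carbon C4, and C4 bears the oxygen O5. O5 is bonded to C1, the carbon of a cyano group whose nitrogen is N3. The reacting atoms therefore lie in an open chain, with C8 at one end and N3 at the other. The step drawn here, read from left to right, is a [3,3]-sigmatropic rearrangement of an allylic cyanate or thiocyanate to an isocyanate or isothiocyanate.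

Now take the bonds one at a time. The new bond is N3-C8, and it joins the two ends of that chain. O5-C4 breaks. Four bonds change order. C1-O5 rises to a double bond, and C4-C2 rises to a double bond. C2-C8 drops to a single bond. N3-C1, drawn as a triple bond on the left, is a double bond on the right. At the transition state, the six atoms N3, C1, O5, C4, C2 and C8 form a ring. C8 and C2 each keep their hydrogen, and C4 keeps its two. In the product, `[CH2:4]=[CH:2][C@@H:8]([N:3]=[C:1]=[O:5])C(=O)NC`, C8 is a stereocentre bearing a hydrogen, the methylamide group, a vinyl group made of C2 and C4, and the isocyanate nitrogen N3.

Geometries from B3LYP-D3(BJ)/def2-SVP; on them electronic energies in the gas phase, barriers from the reactant at its lowest located minimum. 12.0 kcal/mol at B3LYP-D3(BJ)/def2-SVP, 17.4 kcal/mol at ωB97M-V/def2-TZVP: this step's barrier moves by +5.4 kcal/mol between the two. Its class, 165 steps computed alike, has a median of +5.1 kcal/mol for that change, with eight of ten from +4.1 kcal/mol to +6.9 kcal/mol: this step lies inside that span. The barrier at B3LYP-D3(BJ)/def2-SVP with the class's median added came within 1.8 kcal/mol of the barrier at ωB97M-V/def2-TZVP in eight of ten or more of these steps: allow for as much on a next step of the class. Held against this step: the sum, 17.1 kcal/mol, lies 0.3 kcal/mol from the barrier at ωB97M-V/def2-TZVP, 17.4 kcal/mol: inside the allowance.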